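Let us put the step on the board and read it slowly: `CCOC(=O)[C:7]1=[CH:9][S:8][C:1](C)(C)[CH:4]=[CH:6]1>>CCOC(=O)/[C:7]([CH:9]=[S:8])=[CH:6]/[CH:4]=[C:1](C)C`. On the left we have a six-membered ring built from S8, C1, C4, C6, C7 and C9. C1 carries two methyl groups and is bonded to S8 and C4. C7 carries the ethyl ester group and is bonded to C6 and C9. C9 carries one hydrogen and is the ring carbon bonded to S8 on the other side, while C4 and C6 carry one hydrogen each.

Now we read across to the right. S8-C1 breaks and the ring opens. S8-C9 rises to a double bond, and so do C1-C4 and C6-C7. C4-C6 and C7-C9 each drop to a single bond. The step drawn here, read from left to right, is a six-electron ring opening of a 2H-thiopyran, in which the bond from sulfur to the saturated ring carbon breaks, to an open-chain thiocarbonyl compound with a cis middle double bond.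

What is open for us? How high is the saddle point above the reactant? Where does the product lie relative to the reactant? And how far does each number differ from level to level?

The saddle point and the minima on both sides are optimised at B3LYP-D3(BJ)/def2-SVP, and we take every other level as a single point on those structures. What follows is electronic energy at B3LYP-D3(BJ)/def2-SVP in the gas phase wherever nothing else is named, with each barrier counted from the reactant at its lowest located minimum. For the way up from the ring to the saddle point, the calculation gives a 23.2 kcal/mol barrier in electronic energy above the reactant at its lowest located minimum at B3LYP-D3(BJ)/def2-SVP in the gas phase. The open chain on the right comes with a 14.3 kcal/mol reaction energy in electronic energy between the reactant and the product, each at its lowest located minimum at B3LYP-D3(BJ)/def2-SVP in the gas phase.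

We leave the structures alone and turn to the next set of single points. Here the saddle point stands at a 28.8 kcal/mol barrier in electronic energy above the reactant at its lowest located minimum at M06-2X/6-311+G(d,p)//B3LYP-D3(BJ)/def2-SVP in the gas phase. Set against B3LYP-D3(BJ)/def2-SVP, M06-2X/6-311+G(d,p)//B3LYP-D3(BJ)/def2-SVP raises the barrier, counted from the reactant at its lowest located minimum, by 5.6 kcal/mol, both in electronic energy in the gas phase. The open chain now comes with a 19.6 kcal/mol reaction energy in electronic energy between the reactant and the product, each at its lowest located minimum at M06-2X/6-311+G(d,p)//B3LYP-D3(BJ)/def2-SVP in the gas phase.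

One more set of single points remains, on the same structures. The saddle point stands at a 29.9 kcal/mol barrier in electronic energy above the reactant at its lowest located minimum at M06-2X/def2-TZVP//B3LYP-D3(BJ)/def2-SVP in the gas phase. For the open chain we write a 20.0 kcal/mol reaction energy in electronic energy between the reactant and the product, each at its lowest located minimum at M06-2X/def2-TZVP//B3LYP-D3(BJ)/def2-SVP in the gas phase. Set against B3LYP-D3(BJ)/def2-SVP, M06-2X/def2-TZVP//B3LYP-D3(BJ)/def2-SVP raises the barrier, counted from the reactant at its lowest located minimum, by 6.7 kcal/mol, both in electronic energy in the gas phase.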